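How far along its path does the saddle point of this step lie, and where does that place the step among the others of its class?

At the reactant end of the path, before any bond has started to change, there are two molecules, the azimine `C/[N:3]=[N+:5](\C)[N-:9]C(=O)C(F)(F)F` and the alkyne `c1ccc([C:8]#[CH:1])nc1`, and the other end of the path is the ring compound `C[N:3]1[N:5](C)[N:9](C(=O)C(F)(F)F)[CH:1]=[C:8]1c1ccccn1`. The step drawn here, read from left to right, is a 1,3-dipolar cycloaddition of an azimine to an alkyne.

The azimine is a chain of three nitrogen atoms. N3 stands at one end, is joined to N5 by a double bond and carries a methyl group. N5 is the middle atom of the chain, carries a second methyl group and bears the formal positive charge. N9 stands at the other end, is joined to N5 by a single bond and bears the formal negative charge. It also carries a trifluoroacetyl group, whose carbonyl carbon sits directly on N9 and holds the trifluoromethyl group. The alkyne has C8 and C1 joined by a triple bond. C1 is the terminal carbon and carries one hydrogen. C8 carries a pyridine ring, attached through the ring carbon next to the ring nitrogen. The two ends of each partner thus differ as drawn: a methyl group against a trifluoroacetyl group on the nitrogen ends, a pyridine ring against a hydrogen on the carbon ends.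

The new bonds join the ends of the nitrogen chain to the two alkyne carbons. N3-C8 forms, linking the methyl-bearing nitrogen to the carbon with the pyridine ring. N9-C1 forms, linking the nitrogen with the trifluoroacetyl group to the carbon with the hydrogen. Two bonds form, and none breaks in the drawing. N3-N5 drops to a single bond, and C8-C1 goes from triple to double as drawn. The product has a ring closed through N3, N5, N9, C1 and C8, with the formal charges on N5 and N9 gone. Both methyl groups, the trifluoroacetyl group, the pyridine ring and the hydrogen remain on the atoms that carried them. At the saddle point the reacting atoms form a ring of five atoms. How far have N3-C8 and N9-C1 come at that point?

Counted from the complex of the two partners, the energies are electronic, at B3LYP-D3(BJ)/def2-SVP in the gas phase; how far a bond has come is measured by the share made of its change in Wiberg bond order from end to end of the path. 16.4 kcal/mol is the barrier, -54.4 kcal/mol the reaction energy. The saddle point has N3-C8 at 2.26 Å (bond order 0.28) and N9-C1 at 2.03 Å (bond order 0.37). On the mean the two forming bonds have come 31% of their way at the saddle point; the 158 steps of its class computed alike show a median of 30%, eight of ten between 28% and 32%: this step lies at the upper edge of that span, within a point of its end. Cut in two at their median reaction energy, -51.5 kcal/mol, these steps stand so: the more downhill half has its saddle points at a median of 29%, the other half at 30%: within a point of each other: in this class the two halves do not part; this step is of the more downhill half. Beside two other classes computed alike, from the most downhill on, each with its median reaction energy and the median of how far the bonds have come at its saddle points: this step's own class, 158 steps: -51.5 kcal/mol, 30%; 43 steps of the kind a 4 pi electrocyclic ring closure of a pentadienyl cation: -19.5 kcal/mol, 29%; 509 steps of the kind a Cope rearrangement: -2.0 kcal/mol, 49%. Eight of ten or more of the steps of this step's class keep within 2 points of its median; allow for as much on a next step of the class.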